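`c1ccc([CH:9]=[N+:2]=[N-:8])cc1.C[C:5]#[CH:6]>>C[C:5]1=[CH:6][N:8]=[N:2][C@@H:9]1c1ccccc1`

`CC(=O)[CH:9]=[N+:2]=[N-:8].C[C:5]#[CH:6]>>CC(=O)[C@@H:9]1[N:2]=[N:8][CH:6]=[C:5]1C`

The two reactions shown share their class: either one, taken from left to right as drawn, is a 1,3-dipolar cycloaddition of a diazo compound to an alkyne.

One group is swapped, and that is the whole change: C9 carries a phenyl group in the phenyl member and an acetyl group in the acetyl member. Left-hand side of each member: a diazo compound with the chain C9, N2, N8, where N2 has a formal plus charge and N8 a formal minus charge, and the alkyne, a C5-C6 triple bond with a methyl group on C5 and a hydrogen on C6. Right-hand side of each member: one molecule, a five-membered ring running C9, N2, N8, C6, C5. The bond changes are the same for both members. Two new bonds, C9-C5 and N8-C6, close the ring. C9-N2 drops to a single bond, and C5-C6 drops to a double bond. No pair of atoms loses its connection outright, and the formal charges on N2 and N8 are gone. The varied group is bonded directly to C9 on both sides, so it stands on an atom whose bonds change: on the left at the carbon end of the diazo chain, on the right at the ring carbon between N2 and C5. The phenyl group joins C9 through a ring carbon, the acetyl group through its carbonyl carbon.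

Reaction energies are ranked with their signs, the more negative being the lower, and not ranked at 1.0 kcal/mol or less apart; the four numbers rest on the structures optimised at B3LYP-D3(BJ)/def2-SVP; gas phase and electronic energy are common to the four reaction energies; one definition serves both members: right-hand side less left-hand side, taken between the separate, relaxed molecules of the two sides.

The phenyl member's reaction energy at B3LYP-D3(BJ)/def2-SVP amounts to -48.5 kcal/mol, the acetyl member's to -46.6 kcal/mol: the phenyl member is lower in reaction energy by 1.9 kcal/mol.

For the reaction energy at ωB97M-V/def2-TZVP the calculation returns -52.3 kcal/mol for the phenyl member and -48.3 kcal/mol for the acetyl member, so that the phenyl member lies 4.0 kcal/mol lower.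

The acetyl member's reaction energy less the phenyl member's equals the energy of an exchange on paper, in which the acetyl member's reaction runs forwards and the phenyl member's backwards.

The phenyl member's reaction energy shifts by -3.8 kcal/mol between B3LYP-D3(BJ)/def2-SVP and ωB97M-V/def2-TZVP; the acetyl member's shifts by -1.7 kcal/mol; the difference reads +1.9 kcal/mol at B3LYP-D3(BJ)/def2-SVP and +4.0 kcal/mol at ωB97M-V/def2-TZVP and so changes by 2.1 kcal/mol.

Within the class (566 counted pairs from 491 reactions), a pair's difference changes by a median of 0.5 kcal/mol, against 2.5 kcal/mol for a reaction energy alone, both as sizes; in eight pairs out of ten the change is 1.4 kcal/mol or less; ranking is possible at B3LYP-D3(BJ)/def2-SVP for 448 pairs: at ωB97M-V/def2-TZVP the ranking comes out the same in 405, opposite in 11, too close to call in 32; the pairs counted for the class include this pair.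

For one more pair from the class, take the difference at ωB97M-V/def2-TZVP to be its value at B3LYP-D3(BJ)/def2-SVP: within 1.4 kcal/mol of that value eight times out of ten; the lower member stays the lower in 405 of 448 pairs that can be ranked; for a single reaction energy the median shift is 2.5 kcal/mol: at least twice a difference's 0.5 kcal/mol; the accuracy of either level is not what these counts test.

In this pair the difference changes by 2.1 kcal/mol, outside the rule's 1.4 kcal/mol; the phenyl member stays the lower member, at B3LYP-D3(BJ)/def2-SVP and at ωB97M-V/def2-TZVP.

How often such an estimate holds was counted on some computed cases of the class; for further cases it may hold less often.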